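In the reactant `[H]/[N:8]=[CH:5]/[CH:4]=[N:9]\[CH:11](C)[C:2](=O)[CH3:10]`, C11 bears a methyl group, the imine nitrogen N9 and the ketone carbon C2. C2 in turn carries the carbonyl oxygen and the methyl carbon C10, one of whose hydrogens is H10. On the other side of N9 the chain runs through C4 and C5 to the terminal imine nitrogen N8, which has a single hydrogen of its own. The products are `C/[CH:11]=[N:9]\[CH:4]=[CH:5]/[NH2:8]` and `O=[C:2]=[CH2:10]`.

Comparing the two sides of the equation gives the bookkeeping. N8-H10 forms. C10-H10 breaks, and C11-C2 breaks as well, so the acetyl unit leaves as a separate molecule. Within that fragment C10-C2 rises to a double bond. In the remaining chain C11-N9 rises to a double bond, C4-N9 drops to a single bond, C4-C5 rises to a double bond and C5-N8 drops to a single bond. At the saddle point the reacting atoms form a ring of eight atoms. The saddle point and the minima on both sides of it were optimised at B3LYP-D3(BJ)/def2-SVP in the gas phase; every other level enters as a single point on those structures.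

Two questions are open. How high is the barrier of this fragmentation? By how much does the number differ when another level is applied to the same set of structures? One convention applies to all that comes next: barriers are counted from the minimum at the reactant end of the path; unless something else is named they are given in electronic energy, in the gas phase, at B3LYP-D3(BJ)/def2-SVP.

The shifts come before the absolute values, beginning with the dispersion term: at B3LYP-D3(BJ)/def2-SVP, in electronic energy, the D3(BJ) dispersion term moves the barrier, counted from the minimum at the reactant end of the path, by 0.7 kcal/mol, which counts as about the same. For the next level in the series, in electronic energy in the gas phase, the change from B3LYP-D3(BJ)/def2-SVP to M06-2X/def2-TZVP//B3LYP-D3(BJ)/def2-SVP raises the barrier, counted from the minimum at the reactant end of the path, by 8.9 kcal/mol. For the remaining level, in electronic energy in the gas phase, the change from B3LYP-D3(BJ)/def2-SVP to ωB97M-V/def2-TZVP//B3LYP-D3(BJ)/def2-SVP raises the barrier, counted from the minimum at the reactant end of the path, by 11.8 kcal/mol.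

As for the barriers themselves, with the saddle point and the minima on both sides kept as optimised at B3LYP-D3(BJ)/def2-SVP, the barrier in electronic energy above the minimum at the reactant end of the path in the gas phase comes to 41.8 kcal/mol at B3LYP-D3(BJ)/def2-SVP, 42.6 kcal/mol at B3LYP/def2-SVP, 50.7 kcal/mol at M06-2X/def2-TZVP and 53.6 kcal/mol at ωB97M-V/def2-TZVP.

The reaction energies are a separate matter, and they are taken in the same order of levels. At the level of the optimisation the calculation gives a reaction energy in electronic energy between the minima at the two ends of the path at B3LYP-D3(BJ)/def2-SVP in the gas phase that comes to 15.2 kcal/mol. With the dispersion term left out, the result is a reaction energy in electronic energy between the minima at the two ends of the path at B3LYP/def2-SVP//B3LYP-D3(BJ)/def2-SVP in the gas phase that comes to 13.6 kcal/mol. The third level yields a reaction energy in electronic energy between the minima at the two ends of the path at M06-2X/def2-TZVP//B3LYP-D3(BJ)/def2-SVP in the gas phase that comes to 13.2 kcal/mol. The series closes with a reaction energy in electronic energy between the minima at the two ends of the path at ωB97M-V/def2-TZVP//B3LYP-D3(BJ)/def2-SVP in the gas phase that comes to 15.3 kcal/mol.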